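Which bonds change in `CC(C)/[CH:9]=[S+:2]/[O-:6].CC[C:5]#[C:8]C>>CC[C:5]1=[C:8](C)[C@@H:9](C(C)C)[S:2][O:6]1`, between which atoms, and how high is the barrier of this step?

The bonds change in a ring of five reacting atoms at the saddle point: C9, S2, O6, C5 and C8. The step drawn here, read from left to right, is a 1,3-dipolar cycloaddition of a sulfine (a thiocarbonyl oxide) to an alkyne.

The reacting part of the sulfine `CC(C)/[CH:9]=[S+:2]/[O-:6]` is the chain C9, S2, O6, in that order. C9 carries one hydrogen and an isopropyl group and is drawn with a double bond to S2. S2 bears the formal positive charge, and O6, which has S2 as its one neighbour, bears the formal negative charge. The alkyne `CC[C:5]#[C:8]C` is an internal one, with C5 and C8 joined by a triple bond. C5 carries an ethyl group and C8 carries a methyl group, and neither of these two carbons bears a hydrogen.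

The two ends of the chain bond to the two alkyne carbons. C9-C8 forms, joining the carbon with the isopropyl group to the carbon with the methyl group. O6-C5 forms, joining the oxygen to the carbon with the ethyl group. In the same step C9-S2 drops to a single bond and C8-C5 drops to a double bond. S2-O6 is drawn as a single bond on both sides of the arrow.

The product `CC[C:5]1=[C:8](C)[C@@H:9](C(C)C)[S:2][O:6]1` holds a new five-membered ring with a double bond between C5 and C8. C5 now bears the ethyl group and O6, and C8 bears the methyl group and C9. C9 is a stereocentre, with its hydrogen, its isopropyl group, C8 and S2 as the four substituents. S2 has two neighbours, C9 and O6, and the drawn product carries no formal charge.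

B3LYP-D3(BJ)/def2-SVP for energies, geometries and harmonic frequencies alike, ideal gases at 298.15 K and 1 atm each; in this class two molecules meet at the saddle point, and barriers count from the separated molecules. Added here are the changes in zero-point energy and thermal enthalpy and the entropy term, which is minus the temperature times the change in entropy. A correction of +16.5 kcal/mol leads from 12.5 kcal/mol in electronic energy to 29.0 kcal/mol in free energy. By itself the entropy term is +15.9 kcal/mol: two molecules that moved freely are one unit at the saddle point, and that motion is now vibration. Over 615 counted reactions of the class: a median of +13.8 kcal/mol, +12.6 kcal/mol to +15.3 kcal/mol for four in five; here it lies over that range. Among these reactions a correction of +13.8 kcal/mol brought the electronic barrier to the one in free energy, within a margin of 1.5 kcal/mol, in at least four cases in five. Here: 12.5 kcal/mol plus 13.8 kcal/mol makes 26.3 kcal/mol, against 29.0 kcal/mol computed: 2.7 kcal/mol apart, outside the margin. The def2-SVP basis is too small for the bonds of oxidised sulfur. On the same geometries the more reliable ωB97M-V/def2-TZVP gives this step an electronic barrier of 23.0 kcal/mol.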